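In `NC(=O)[C@@H:3]1[NH:6][CH2:1]1>>NC(=O)[CH2:3][NH+:6]=[CH-:1]`, the bond to be made is C3-H1, and the bonds to be broken are C1-H1 and C3-C1. This step is classed by the bonds that change in it: a carbon-hydrogen bond forms, a carbon-carbon bond breaks, a carbon-hydrogen bond breaks and a carbon-nitrogen single bond becomes a double bond; the other members are steps that start from one molecule, taken from two public data sets and computed anew, that share this pattern. For the class it counts which bonds change and which of them share an atom, nothing else in the molecule; no member has more than 10 non-hydrogen atoms.

The reactant is an aziridine, a three-membered ring of C1, C3 and N6, drawn with no formal charge. C3 is a stereocentre: it bears one hydrogen and a primary amide group, whose carbonyl carbon is bonded directly to the ring. C1 is the methylene carbon of the ring, with H1 and a second hydrogen on it and no substituent. N6 is a secondary amine nitrogen, bonded to C1 and C3 and carrying one hydrogen. C3-C1 breaks, and this opens the ring between its two carbon atoms. H1 is lost from C1 and is bound to C3 in the same step. C1-N6 rises to a double bond. The product is an open chain in which C3 is a methylene carbon bearing the former H1, a second hydrogen, the amide group and N6, and the stereocentre is gone. N6 bears a formal positive charge and one hydrogen; C1 bears a formal negative charge and a single hydrogen, and the two charges leave the molecule neutral overall.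

In this class one molecule passes through the saddle point; level, geometries and harmonic frequencies: B3LYP-D3(BJ)/def2-SVP; an ideal gas, 298.15 K, 1 atm; barriers count from the minimum at the reactant end of the path. The Gibbs free energy of activation is the electronic barrier plus the changes in zero-point energy and thermal enthalpy, plus the entropy term, which is minus the temperature times the change in entropy. For this step the calculation gives 73.9 kcal/mol in electronic energy and 70.9 kcal/mol in free energy: its correction is -3.0 kcal/mol. A lone molecule gives up neither its translation nor much of its rotation on the way up, so the entropy term stays small: -0.1 kcal/mol. -5.5 kcal/mol is the median correction over 89 of the class's steps, and -6.4 kcal/mol to -4.3 kcal/mol holds four in five of them; the step told here lies over that range. The rule to carry over: electronic barrier less 5.5 kcal/mol gives the barrier in free energy, within 1.2 kcal/mol for at least four in five counted steps. Applied here the rule yields 68.4 kcal/mol, the calculation 70.9 kcal/mol; that leaves 2.5 kcal/mol, which is outside the margin.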